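`C[C@:7]1(CC#N)[CH:1]=[CH:4][O:2]1`

Two carbon groups sit on C7 in `C[C@:7]1(CC#N)[CH:1]=[CH:4][O:2]1>>C/[C:7](CC#N)=[CH:1]\[CH:4]=[O:2]`: a methyl group and a cyanomethyl group, whose methylene carbon joins C7 to the cyano group. The step drawn here, read from left to right, is a four-electron ring opening of a 2H-oxete.

The reactant is a four-membered ring of one oxygen and three carbons. Around the ring the sequence runs C7, C1, C4, O2 and back to C7. C7 is the saturated ring carbon and a stereocentre as drawn: its four bonds go to O2, C1, the methyl group and the cyanomethyl group. C1 and C4 are joined by the ring's double bond, and each of them bears one hydrogen. C4 is also bonded to O2, so the oxygen links an alkene carbon on one side to the saturated carbon C7 on the other. The cyano group lies outside the ring, and none of its bonds is among those that change. No atom of either structure carries a formal charge, and no hydrogen changes its place.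

Four bonds change. O2-C7 breaks, and the ring opens. C1-C7 rises to a double bond. C4-C1 drops to a single bond. O2-C4 rises to a double bond.

The product `C/[C:7](=[CH:1]\[CH:4]=[O:2])CC#N` is an open-chain unsaturated aldehyde. Its new carbon-carbon double bond joins C7 and C1, and C7, no longer a stereocentre, keeps the methyl and cyanomethyl groups. The aldehyde carbon C4 is drawn on the same side of that double bond as the methyl group, and O2 is now a carbonyl oxygen bonded to C4 alone.

Both barriers count from the reactant at its lowest located minimum, at B3LYP-D3(BJ)/def2-SVP, with geometries and harmonic frequencies of that level, as an ideal gas at 298.15 K and 1 atm; in this class one molecule passes through the saddle point. From electronic to Gibbs free energy a barrier adds three changes: zero-point energy, thermal enthalpy, and entropy times minus the temperature. A correction of -2.2 kcal/mol leads from 27.5 kcal/mol in electronic energy to 25.3 kcal/mol in free energy. The entropy term alone comes to -0.5 kcal/mol: a single molecule keeps its translation and nearly all its rotation on the way to the saddle point. Over 212 counted reactions of the class: a median of -1.9 kcal/mol, -2.6 kcal/mol to -1.0 kcal/mol for four in five; here it lies inside that range. Taking 1.9 kcal/mol off the electronic barrier of each of these reactions gave the one in free energy to within 0.9 kcal/mol in at least four cases in five: the margin to keep. Here: 27.5 kcal/mol less 1.9 kcal/mol leaves 25.6 kcal/mol, against 25.3 kcal/mol computed: 0.3 kcal/mol apart, inside the margin.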